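`c1ccc([N+:3](=[CH2:8])[O-:6])cc1.C[C:1]1=[CH:5]C1`

Let us start at one position, the group on N3, and try four groups there: phenyl, allyl, cyclopropyl and (methoxycarbonyl)methyl. We write the partners on the board as `[CH2:8]=[N+:3]([O-:6])c1ccccc1`, `C=CC[N+:3](=[CH2:8])[O-:6]`, `[CH2:8]=[N+:3]([O-:6])C1CC1` and `[CH2:8]=[N+:3]([O-:6])CC(=O)OC`. All four carry the same reacting unit. N3 has a formal plus charge, a double bond to the methylene carbon C8 and a single bond to O6, and O6 has a formal minus charge.

The other molecule never varies: `C[C:1]1=[CH:5]C1`, a three-membered ring with a double bond between C1 and C5. C1 carries the methyl group, C5 carries a hydrogen, and a ring methylene links the two.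

Let us take the phenyl case as the drawing for all of them: `c1ccc([N+:3](=[CH2:8])[O-:6])cc1.C[C:1]1=[CH:5]C1>>C[C@:1]12C[C@H:5]1[O:6][N:3](c1ccccc1)[CH2:8]2`. Two bonds form, C8-C1 and O6-C5. The methyl-bearing carbon goes to C8, and the carbon with the hydrogen goes to O6. C8-N3 drops to a single bond, and C1-C5 drops to a single bond. In every member the reacting atoms form a ring of five atoms: C1, C5, O6, N3 and C8.

Now, where is the variation relative to all this? N3 stands between C8 and O6, the two atoms of that unit that take up new bonds. The group hangs on N3 itself, on neither of those two atoms. It stays on N3 throughout, and it is part of the ring's periphery in the product.

We can also sort the four groups by the atom that touches N3. In the phenyl and cyclopropyl members, N3 is bonded directly to a ring carbon, of a six-membered ring in one and a three-membered ring in the other. In the allyl and (methoxycarbonyl)methyl members, N3 is bonded to a methylene carbon. That methylene then leads on to a carbon-carbon double bond in the allyl group and to the ester group in the other. That gives us two pairs on the board.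

Here are our questions. How high is the climb to the saddle point in each member? Do the two pairs stay together? And what else changes from member to member along with that climb?

One convention comes ahead of any energy: barriers are counted from the separated molecules; unless something else is named they are given in electronic energy, in the gas phase, at ωB97M-V/def2-TZVP//B3LYP-D3(BJ)/def2-SVP. We write the climb on the board next.

In rising order of the barrier in electronic energy above the separated molecules at ωB97M-V/def2-TZVP//B3LYP-D3(BJ)/def2-SVP in the gas phase: the phenyl member, 5.6 kcal/mol; the (methoxycarbonyl)methyl member, 9.0 kcal/mol, and the allyl member, 9.0 kcal/mol, and the cyclopropyl member, 9.4 kcal/mol, about the same. The four members span a range of 3.8 kcal/mol between the lowest and the highest value of the barrier in electronic energy above the separated molecules at ωB97M-V/def2-TZVP//B3LYP-D3(BJ)/def2-SVP in the gas phase in the series.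

Let us take the other quantities one at a time, starting with the energy of the whole step. Its end point is a fused system, as in `C[C@:1]12C[C@H:5]1[O:6][N:3](c1ccccc1)[CH2:8]2`: a five-membered ring of C1, C5, O6, N3 and C8, sharing C1-C5 with the three-membered ring. The formal charges on N3 and O6 are gone in that drawing.

In rising order of the reaction energy in electronic energy between the separate, relaxed molecules of the two sides at ωB97M-V/def2-TZVP//B3LYP-D3(BJ)/def2-SVP in the gas phase: the phenyl member, -60.5 kcal/mol; the (methoxycarbonyl)methyl member, -59.1 kcal/mol; the allyl member, -56.6 kcal/mol, and the cyclopropyl member, -55.8 kcal/mol, about the same.

We turn now from energies to geometry. How long is the carbon-oxygen contact at the saddle point, in each member?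

In rising order of the length of O6-C5 at the transition state: the allyl member, 2.21 Å, and the (methoxycarbonyl)methyl member, 2.22 Å, and the cyclopropyl member, 2.23 Å, about the same; the phenyl member, 2.29 Å.

And what about the carbon-carbon contact on the opposite side of the ring? The optimised structures have C8-C1 measuring 2.32 Å at the transition state of the phenyl member, and also C8-C1 measuring 2.24 Å at the transition state of the allyl member. Beside those we write C8-C1 measuring 2.21 Å at the transition state of the cyclopropyl member and C8-C1 measuring 2.26 Å at the transition state of the (methoxycarbonyl)methyl member.

Lengths alone leave two further matters open: how the two new bonds stand against each other, and what the atoms carry in charge. Both need a definition, and here it is: the charges are IAO charges and the bond orders are of Wiberg's kind, in the IAO basis, at B3LYP-D3(BJ)/def2-SVP.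

Let us compare the two new bonds within a single member. At the transition state of the phenyl member, C8-C1 and O6-C5 are about equally far along, and C8-C1 and O6-C5 are about equally far along at the transition state of the allyl member. On the next line of the board, C8-C1 and O6-C5 are about equally far along at the transition state of the (methoxycarbonyl)methyl member.

Where along the path does the saddle point stand? The transition state is early in all four members.

That leaves the charges. We pick O6 and C5, the pair of atoms joined by the contact we measured a moment ago, and we ask whether the group on N3 reaches them at all. We begin the column with -0.45 e on O6 at the transition state of the phenyl member, beside -0.11 e on C5. Underneath goes -0.44 e on O6 at the transition state of the allyl member, with -0.11 e on C5. The third line carries -0.44 e on O6 at the transition state of the cyclopropyl member and -0.11 e on C5. Beneath it we write -0.44 e on O6 at the transition state of the (methoxycarbonyl)methyl member and -0.10 e on C5.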